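On seeing `C/[C:9](=[N:4]\C(F)F)[O:3][c:7]1ccccc1>>C[C:9]([N:4](C(F)F)[c:7]1ccccc1)=[O:3]`, the forecaster pictured the lone pair on N4 attacking the ipso carbon C7.

The step drawn here, read from left to right, is a Chapman rearrangement.

As drawn, C7 is a carbon of a six-membered phenyl ring, bonded to O3 on the left of the arrow and to N4 on the right. On the left, C9 is double-bonded to N4 and single-bonded to O3, and on the right these two bond types have exchanged places. C9 bears a methyl group on both sides of the arrow, and N4 bears the difluoromethyl group on both sides. C7-N4 forms and C7-O3 breaks, while O3-C9 rises to a double bond and C9-N4 drops to a single bond.

The forecaster reasoned that the nitrogen would have to reach the ipso carbon from a cramped angle. It judged that this approach should be costly on an unactivated phenyl ring. The forecaster thought that the ring would carry some negative charge during the shift. It reasoned that no electron-withdrawing substituent would be present to offer relief. The forecaster argued that the difluoromethyl group would pull electron density away from N4, and it expected a weaker nucleophile and a further cost in the barrier. From these costs the forecaster inferred a single figure for the barrier in electronic energy.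

The forecaster also expected both partial bonds to C7 to be long and of similar length at the transition state. It pictured the aryl carbon as shared between the departing oxygen and the arriving nitrogen, with little asynchrony. The forecaster concluded that the transition state should sit in the middle of the path.

The calculation can now be taken up one question at a time, and the discussion stays with this single path.

The level is ωB97X-D/def2-SVP//B3LYP-D3(BJ)/def2-SVP in the gas phase and the energies are given in electronic energy, unless something else is named; a barrier is counted from the reactant at its lowest located minimum.

Taken from one side of the arrow to the other, the step comes to a -21.9 kcal/mol reaction energy in electronic energy between the separate, relaxed molecules of the two sides at ωB97X-D/def2-SVP//B3LYP-D3(BJ)/def2-SVP in the gas phase.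

The climb itself amounts to a barrier of 45.2 kcal/mol in electronic energy above the reactant at its lowest located minimum at ωB97X-D/def2-SVP//B3LYP-D3(BJ)/def2-SVP in the gas phase.

The blind forecast of 42.0 kcal/mol for the barrier in electronic energy above the reactant at its lowest located minimum at ωB97X-D/def2-SVP//B3LYP-D3(BJ)/def2-SVP in the gas phase was 3.2 kcal/mol too low.

The geometry is the next question. The saddle point carries a single imaginary frequency of 594i cm-1.

The path runs in one stage.

On the nitrogen side, the optimised saddle point has a C7-N4 distance of 1.90 Å at the transition state, and the forecast of 1.95 Å for C7-N4 was 0.05 Å too long, which counts as a hit. The path ends with a C7-N4 distance of 1.44 Å at the product end of the path.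

On the oxygen side, the path opens with a C7-O3 distance of 1.39 Å at the reactant end of the path. The saddle point has a C7-O3 distance of 1.81 Å at the transition state, and the forecast of 1.95 Å for C7-O3 was 0.14 Å too long, which counts as a hit.

The motion at the saddle point can be divided between these two bonds: of the stretching of the two forming and breaking bonds in the imaginary mode, C7-N4 makes up 37%. On the oxygen side, of the stretching of the two forming and breaking bonds in the imaginary mode, C7-O3 makes up 63%.

By bond order is meant the Wiberg bond order in the IAO basis, by charge the IAO charge, at B3LYP-D3(BJ)/def2-SVP.

The charges on the three heteroatom and ipso centres come next, each atom taken on its own. C7 carries a charge of 0.20 e on C7 at the reactant end of the path and then a charge of 0.23 e on C7 at the transition state. O3 carries a charge of -0.30 e on O3 at the reactant end of the path and then a charge of -0.38 e on O3 at the transition state. N4 carries a charge of -0.40 e on N4 at the reactant end of the path and then a charge of -0.32 e on N4 at the transition state.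

At the saddle point the two bonds to C7 show a C7-N4 bond order of 0.47 and a C7-O3 bond order of 0.50. Around C9 the computed structure has an O3-C9 bond order of 1.39 and a C9-N4 bond order of 1.44.

How far have the two bonds to C7 come? C7-N4 stands at 47% of its change in bond order, and C7-O3 stands at 48% of its change in bond order. The pair shows a synchronicity of 0.99 at the transition state.

At the transition state, C7-O3 and C7-N4 are about equally far along.

On average the two forming and breaking bonds stand at 47% of their change in bond order at the transition state, and the blind forecast that the transition state would be central holds: this is a central transition state.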